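`CN(C)C(=O)[C@@H:7](C)[CH2:6][O:1][C:3](C)=[O:8]>>C[C:3]([OH:8])=[O:1].CN(C)C(=O)[C:7](C)=[CH2:6]`

`C[C:3](=[O:8])[O:1][CH2:6][C@H:7](C)C(F)(F)F>>C[C:3]([OH:8])=[O:1].C[C:7](C(F)(F)F)=[CH2:6]`

Taken from left to right as drawn, each of the two reactions is an ester pyrolysis (syn elimination of an acid from a carboxylic or carbonic ester).

One swap between the two structures: C7 bears a dimethylcarbamoyl group in the dimethylcarbamoyl member and a trifluoromethyl group in the trifluoromethyl member. Left-hand side of each reaction: one molecule, an acetate ester. C3 is the ester carbon, with O8 doubly bonded to it and O1 joining it to the methylene carbon C6; C6 is bonded to C7, which carries H7. Right-hand side of each reaction: two molecules. One is acetic acid, identical in the two members; the other is an alkene, a different one in each member. Gone on the right: H7-C7 breaks and C6-O1 breaks. New on the right: H7-O8 forms, which puts H7 on the former carbonyl oxygen. C7-C6 rises to a double bond. At the acid's carbon, C3-O8 drops to a single bond and O1-C3 rises to a double bond, so O1 is now the carbonyl oxygen. The swapped group sits directly on C7 on both sides: on the left on the carbon holding H7, on the right on an alkene carbon, with C6 as the methylene end. So it stands on an atom whose bonds change, and next to C6.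

Structures are not part of the comparison: reactants and products are those optimised at B3LYP-D3(BJ)/def2-SVP for both levels; lower means further towards the negative; at 1.0 kcal/mol or less apart, two reaction energies are too close to call; gas phase and electronic energy are common to the four reaction energies; one definition serves both members: right-hand side less left-hand side, taken between the separate, relaxed molecules of the two sides.

At M06-2X/def2-TZVP the dimethylcarbamoyl member shows a reaction energy of 19.1 kcal/mol, the trifluoromethyl member one of 17.9 kcal/mol; the difference comes to 1.2 kcal/mol, and the lower value belongs to the trifluoromethyl member.

At ωB97M-V/def2-TZVP the reaction energy of the dimethylcarbamoyl member is 18.5 kcal/mol and that of the trifluoromethyl member 17.4 kcal/mol; the trifluoromethyl member's reaction energy is the lower of the two, by 1.1 kcal/mol.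

Subtracting the dimethylcarbamoyl member's reaction energy from the trifluoromethyl member's gives the energy of a formal exchange: the trifluoromethyl member's reaction forwards, the dimethylcarbamoyl member's backwards.

The dimethylcarbamoyl member's reaction energy shifts by -0.6 kcal/mol between M06-2X/def2-TZVP and ωB97M-V/def2-TZVP; the trifluoromethyl member's shifts by -0.5 kcal/mol; the difference reads -1.2 kcal/mol at M06-2X/def2-TZVP and -1.1 kcal/mol at ωB97M-V/def2-TZVP and so changes by 0.1 kcal/mol.

For this class the count runs over 202 pairs, which draw on 216 reactions: by size, reaction energies shift by 0.3 kcal/mol in the median and differences change by 0.3 kcal/mol; eight in ten differences change by no more than 0.8 kcal/mol; a lower member can be named at M06-2X/def2-TZVP in 122 pairs: at ωB97M-V/def2-TZVP the same member is lower in 110, the other in none, and the call is too close in 12; the pairs counted for the class include this pair.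

If a further pair from the class is to be judged, take the difference as it stands at M06-2X/def2-TZVP and use that value at ωB97M-V/def2-TZVP: eight pairs out of ten stay within 0.8 kcal/mol; the ranking is kept in 110 of 122 ranked pairs; single reaction energies are shifted no more than differences in this class: 0.3 kcal/mol against 0.3 kcal/mol in the median; agreement between the two settings is counted; the accuracy of either level is a separate matter.

Carried over unchanged, this pair's difference would be off by 0.1 kcal/mol, within the 0.8 kcal/mol allowed; and the trifluoromethyl member keeps the lower reaction energy from M06-2X/def2-TZVP to ωB97M-V/def2-TZVP.

How often such an estimate holds was counted on some computed cases of the class; for further cases it may hold less often.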